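Start from the drawings. Two furans, `Cl[c:8]1[cH:1][cH:6][cH:3]o1` and `CO[c:8]1[cH:1][cH:6][cH:3]o1`, each meet the same alkene, `CO/[CH:4]=[CH:7]/C#N`. In the furan ring, C8 and C3 are the two carbons bonded to the ring oxygen. On the alkene, C4 carries a methoxy group and C7 carries the cyano group. Two bonds form: C8-C7 and C3-C4. The one change between the reactions is the group on C8: a chlorine atom in the chloro member, a methoxy group in the methoxy member. That group stands directly on an atom that gains a bond.

What could such a group be expected to do? The forecaster reasoned that a methoxy group on C8 would be a strong donor through its oxygen lone pair. It reasoned that this donor would stabilise positive charge developing at C8. Chlorine would be a much weaker donor and would withdraw inductively. The forecaster concluded that the methoxy member would have the lower barrier. It guessed a definite size for that gap as well.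

What follows is electronic energy at ωB97M-V/def2-TZVP on geometries from B3LYP-D3(BJ)/def2-SVP in the gas phase wherever nothing else is named, with each barrier counted from the separated molecules. Each member's transition state is the endo one; the exo paths are not compared here. On the direction of the effect, the blind forecast that the methoxy member would have the lower barrier holds: the barrier in electronic energy above the separated molecules at ωB97M-V/def2-TZVP//B3LYP-D3(BJ)/def2-SVP in the gas phase for the chloro member, 26.4 kcal/mol, is higher than that for the methoxy member, 23.6 kcal/mol. As to the size of the gap, the blind forecast of 3.0 kcal/mol for the gap by which the methoxy member would lie below the other, both barriers taken in electronic energy above the separated molecules at ωB97M-V/def2-TZVP//B3LYP-D3(BJ)/def2-SVP in the gas phase, came out 0.2 kcal/mol too large, which counts as a hit. The barrier in electronic energy above the separated molecules at ωB97M-V/def2-TZVP//B3LYP-D3(BJ)/def2-SVP in the gas phase of the chloro member lies 2.8 kcal/mol above that of the methoxy member.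

What has to be known next is the geometry at each saddle point. The group sits on C8. The bond to ask about now is C8-C7. C8-C7 at the transition state of the chloro member, 2.22 Å, is shorter than that bond at the transition state of the methoxy member, 2.33 Å. And what of C3-C4, at the opposite end of the furan's reacting carbons? C3-C4 at the transition state of the methoxy member, 1.87 Å, is shorter than that bond at the transition state of the chloro member, 1.95 Å.

Distances are one measure; bond orders are another. The bond orders are of Wiberg's kind, in the IAO basis, at B3LYP-D3(BJ)/def2-SVP. How far have the two forming bonds come? The mean share of their change in bond order that the two forming bonds have made at the transition state of the methoxy member, 47%, and that at the transition state of the chloro member, 48%, are about the same. Looking inside the methoxy member, C3-C4 is further along than C8-C7 at the transition state of the methoxy member. How evenly do the two bonds change in each member? The synchronicity at the transition state of the chloro member, 0.82, is larger than that at the transition state of the methoxy member, 0.67. Where on the path does the saddle point stand? The transition state is central in both members.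

Where does the step end, once the new ring is closed? The reaction energy in electronic energy between the separate, relaxed molecules of the two sides at ωB97M-V/def2-TZVP//B3LYP-D3(BJ)/def2-SVP in the gas phase for the chloro member, -10.3 kcal/mol, is higher than that for the methoxy member, -11.7 kcal/mol. The same pair can be checked at the level of the geometries, where the barrier in electronic energy above the separated molecules at B3LYP-D3(BJ)/def2-SVP in the gas phase for the chloro member, 23.1 kcal/mol, is higher than that for the methoxy member, 20.3 kcal/mol.

Does the C8-C7 distance at the transition state go along with the barrier here?

In this pair the lower barrier in electronic energy above the separated molecules at ωB97M-V/def2-TZVP//B3LYP-D3(BJ)/def2-SVP in the gas phase goes with the longer C8-C7 distance at the transition state.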